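Let us look at what sits around the reacting atoms in `c1ccc(c(N)c1)Nc1cc(Cl)c(cc1)[C:4](=[CH2:3])c1ccccc1C.F[C:9](F)F>>F[C:9](F)([CH2:3][C:4](c1c(Cl)cc(cc1)Nc1c(cccc1)N)c1ccccc1C)F`. C4 carries two rings. One has a methyl group on the carbon next to the point of attachment. The other has a chlorine in that same kind of position and, opposite C4, a nitrogen that links it to a third ring bearing an amino group. C3 is a methylene carbon with two hydrogens and no ring of its own. C9 carries three fluorines and the unpaired electron.

The change drawn is an attack of a carbon radical at the methylene end of a vinyl arene.

We can read the bond changes off the drawing. C3-C9 forms, and C3-C4 becomes single. In the product, the unpaired electron sits on C4, which keeps both of its rings.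

What, then, do we want to know? How long is the forming bond at the transition state? How much has the double bond stretched there? How high is the barrier, and where does the step end?

The double bond of the reactant comes with a C3-C4 separation of 1.33 Å at the path's start. The transition state has C3-C9 measuring 2.62 Å in the transition state, alongside C3-C4 measuring 1.34 Å at the transition state. The product has C3-C9 at 1.52 Å at the path's end, alongside C3-C4 measuring 1.50 Å at the product end of the path.

Now for the energies: the scale is gas-phase electronic energy, from the complex of both partners. A neural network potential named OrbMol v2 gave both energies and geometries.

How high is the climb? The computation shows a barrier of 1.6 kcal/mol. And on the product side, the step comes out with a reaction energy of -43.4 kcal/mol from start to end of the path. Only one starting arrangement and conformer of the partners was followed. The potential approximates ωB97M-V/def2-TZVPD.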